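What stays the same in both reactions is the skeleton and the event. The methyl member is drawn as `CO[C:4]1=[C:8](C)[C@H:5]2[CH:11]=[C:2](C)[C@@H:10]1[C:7](=O)[O:9]2>>CO[c:4]1[cH:10][c:2](C)[cH:11][cH:5][c:8]1C.O=[C:7]=[O:9]`, and the trifluoromethyl member carries the same labels on the same reacting atoms. In both, a methoxy group stands on C4 and a methyl group on C8, and a bridge made of C7 and O9 spans C10 and C5. Two bonds break, C10-C7 and C5-O9. The bridge leaves as `O=C=O`, and the ring that remains in the methyl member is `COc1cc(C)ccc1C`.

What differs is one group on C2: methyl in `CO[C:4]1=[C:8](C)[C@H:5]2[CH:11]=[C:2](C)[C@@H:10]1[C:7](=O)[O:9]2`, trifluoromethyl in `CO[C:4]1=[C:8](C)[C@H:5]2[CH:11]=[C:2](C(F)(F)F)[C@@H:10]1[C:7](=O)[O:9]2`. Where does that put the change? C2 belongs to neither breaking bond. It is an end of C2-C11, drawn double in the reactant, and it stands next to C10, where C10-C7 breaks. C5, where C5-O9 breaks, is reached from C2 through C11.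

A careful reader wants three things settled before saying anything about this group. Does a group in this position alter the barrier at all? Does anything differ at either breaking bond? And does the end of the step differ?

Any answer needs agreed terms for the energies: energies are given in electronic energy at ωB97M-V/def2-TZVP//B3LYP-D3(BJ)/def2-SVP in the gas phase, unless something else is named, and a barrier is counted from the reactant at its lowest located minimum. On the first matter, in the calculation, going from the trifluoromethyl member to the methyl member lowers the barrier in electronic energy above the reactant at its lowest located minimum at ωB97M-V/def2-TZVP//B3LYP-D3(BJ)/def2-SVP in the gas phase by 1.6 kcal/mol, from 16.4 kcal/mol to 14.8 kcal/mol.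

One number for each member leaves open what happens at the atoms, and each transition state has to be examined for itself. The terms for that are these: the charges are IAO charges and the bond orders are of Wiberg's kind, in the IAO basis, at B3LYP-D3(BJ)/def2-SVP. The bond to ask about is the one beside the varied group, C10-C7. How does it stand against C5-O9 in the methyl member? At the transition state of the methyl member, C10-C7 is less advanced than C5-O9. And in the trifluoromethyl member? At the transition state of the trifluoromethyl member, C10-C7 is less advanced than C5-O9.

Where on the path do these saddle points lie? The transition state is early in both members.

That still leaves the reacting atoms themselves, C10 and C5 at the ring, C7 and O9 in the bridge, and the question of how evenly the two bonds change. Here the calculation has one answer for all of them: the two members are about the same in the mean share of their change in bond order that the two breaking bonds have made, the charge on C10, the charge on C5, the charge on O9, the charge on C7 and the synchronicity, all at the transition state.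

What remains is the far end of the path, where the bridge has gone and the ring stands alone. Where does each member arrive? The reaction energy in electronic energy between the separate, relaxed molecules of the two sides at ωB97M-V/def2-TZVP//B3LYP-D3(BJ)/def2-SVP in the gas phase for the methyl member, -43.8 kcal/mol, is higher than that for the trifluoromethyl member, -46.3 kcal/mol.

One check is left for the sceptic: do the energies at the level of the geometries give the same two members the same placing? The barrier in electronic energy above the reactant at its lowest located minimum at B3LYP-D3(BJ)/def2-SVP in the gas phase for the methyl member, 10.6 kcal/mol, is lower than that for the trifluoromethyl member, 12.2 kcal/mol.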